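The bonds first, on this step: `O=C([NH2:6])c1cc([C:8](CBr)=[O:3])cn1C/C=C/c1ccccc1.[RuH:4]1<-2<-3<-4<-5<-6(<-[NH2:7]CC[N]1S(=O)(=[O:5])c1ccc(C)cc1)<-[cH]1[cH]6[cH]2[cH]5[cH]4[cH]13>>O=C([NH2:6])c1cc([C@@H:8](CBr)[OH:3])cn1C/C=C/c1ccccc1.[Ru:4]<-1<-2<-3<-4<-56([NH:7]CC[N]6S(=O)(c6ccc(cc6)C)=[O:5])<-[cH]6[cH]5[cH]4[cH]3[cH]2[cH]16`. As the drawing has it, C8-H4 and O3-H7 form while Ru4-H4 and N7-H7 break. What happens here is the reduction of a carbonyl group by a ruthenium hydride and the amine bound beside it. Ru4 holds the hydride H4 and the amine nitrogen N7, which carries H7. The ligands on Ru4 at the start include benzene and a tosylated ethylenediamine. C8 is the ketone carbon, with O3 as its oxygen, and it carries the bromomethyl group and the pyrrole ring. The neural network potential OrbMol v2 gave coordinates and energies. The aromatic ring on C8 points away from the ring ligand of Ru4, and the opposite arrangement was not computed. At the start and at the end the two drawn molecules lie together as one complex. H6 is the amide hydrogen and O5 a sulfonyl oxygen.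

The forecaster was given the structures, the type of step, the method and a remark on the start, but no number. The forecaster took H4 as the hydride donor and H7 as the proton donor, and it reasoned that both would move in one concerted but uneven passage through a ring, with the hydride ahead of the proton. It judged that the start already held O3 by a hydrogen bond to H7, leaving little organisational cost to pay. It expected the bromomethyl group to draw electrons from C8 and ease the attack, while the pyrrole ring, donating into the carbonyl, would oppose this and lose that donation as C8 pyramidalised. It reasoned that the missing contact between the benzene ligand and the pyrrole ring added a little to a barrier it still took to be low. For the end it pictured the neutral amido complex, with the sulfonyl group steadying the nitrogen (a mistake, as that group sits on the ligand's other nitrogen, not on the new amido nitrogen N7) and a hydrogen bond kept to the new hydroxyl, and it judged that these supposed gains and the electron-poor ketone outweighed the lost conjugation, leaving the step slightly downhill. It placed the saddle point early with respect to carbon, with C8-H4 still long and Ru4-H4 stretched only a little.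

Now to what the calculation found. OrbMol v2 approximates ωB97M-V/def2-TZVPD; a small network trained at this level on similar steps corrected its electronic energies. The electronic energies hold no zero-point energy, and a hydrogen moves in this step. Numbers mean gas-phase electronic energy, counted from the first minimum. The step has to cross a 20.9 kcal/mol barrier. Just one starting arrangement and conformer of the partners was followed. The step ends 2.7 kcal/mol above its start. On the barrier the forecaster offered 7.0 kcal/mol, which is 13.9 kcal/mol too low. The forecast of -3.0 kcal/mol for the end minus the start proved 5.7 kcal/mol too low.

The hydride still bridges metal and carbon at the transition state, nearer to carbon, while the proton is on the move. C8-H4 is 1.23 Å at the transition state, and O3-C8 is 1.32 Å at the transition state. For C8-H4 in the transition structure the guess was 1.60 Å, 0.37 Å too long. At the saddle point Ru4-H4 comes to 1.93 Å, and at the transition state Ru4-N7 stands at 2.09 Å. The forecast of 1.71 Å for Ru4-H4 at the saddle came out 0.22 Å too short. At the saddle point O3-H7 is 1.35 Å, and at the transition state N7-H7 measures 1.17 Å. At the saddle point the angle Ru4-H4-C8 comes to 142°, and the angle N7-H7-O3 measures 164° in the transition state. Away from the moving hydrogens, one further contact is worth a look: the distance H6···O5 runs from 1.9 Å at the start to 2.0 Å at the transition state and to 1.9 Å at the end. No bond lengths are given for the start and the end, as too few were checked. A stop on the way, at an ion pair in which only the hydride has moved, is not ruled out by this method, and it would mean a second saddle point.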